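`CC(=O)[CH:8]=[N+:3]=[N-:2].COC[N:1]=[CH2:9]`

Ring first: N1, N2, N3, C8 and C9, five atoms, and this is where the bonds change. As drawn: `CC(=O)[CH:8]=[N+:3]=[N-:2].COC[N:1]=[CH2:9]>>COC[N:1]1[N:2]=[N:3][C@@H:8](C(C)=O)[CH2:9]1`. As drawn, from left to right, this step is a 1,3-dipolar cycloaddition of a diazo compound to an imine. Partner A is `CC(=O)[CH:8]=[N+:3]=[N-:2]`, which bears N2, N3 and C8, and partner B is `[CH2:9]=[N:1]COC`, which bears N1 and C9.

Reading the drawing: partner A brings a chain of three atoms, C8, N3 and N2, with the formal plus charge on N3 and the formal minus charge on N2. C8 also carries a hydrogen and an acetyl group. Partner B brings the methylene end C9, double-bonded to N1, and N1 carries a methoxymethyl group. Across the arrow, two new bonds close the ring: C8-C9 and N2-N1. C8-N3 drops to a single bond, and C9-N1 drops to a single bond. The formal charges are gone in the product.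

Open questions for later me: how far has each new bond come at the transition state, and does one run ahead of the other? Which partner gives up electrons? What does it cost to bend each partner into shape, and how high is the step?

Geometry now. The optimised saddle point, with a single imaginary frequency of 499i cm-1, has 2.05 Å for C8-C9 and 2.16 Å for N2-N1 at the transition state. The reacting atoms form a ring of five atoms there, with the carbonyl group on C8 s-trans. For comparison, the product end has C8-C9 measuring 1.53 Å at the product end of the path and N2-N1 measuring 1.36 Å.

Next, progress along each bond. Charges are IAO charges and bond orders are Wiberg bond orders in the IAO basis, at B3LYP-D3(BJ)/def2-SVP. C8-C9 has made 46% of its change in bond order at the transition state, and N2-N1 has made 28% of its change in bond order. In the same structure, at the transition state, N2-N1 is less advanced than C8-C9. This is an early transition state, and the path runs in one stage.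

Which way does charge go? At this point partner A has given up 0.12 e of charge at the transition state, and partner B has taken up 0.12 e of charge at the transition state.

On to the energies. Unless something else is named, barriers are counted from the complex of the two partners and given in electronic energy, in the gas phase, at ωB97M-V/def2-TZVP//B3LYP-D3(BJ)/def2-SVP. For the cost of bending, the electronic distortion energy of partner A at B3LYP-D3(BJ)/def2-SVP in the gas phase, 25.9 kcal/mol, is larger than that of partner B, 11.9 kcal/mol. Set against that cost is an electronic interaction energy of -21.7 kcal/mol between the two distorted partners at the transition state at B3LYP-D3(BJ)/def2-SVP in the gas phase.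

How high is the step, then? The calculation gives a barrier that comes to 23.7 kcal/mol in electronic energy above the complex of the two partners at ωB97M-V/def2-TZVP//B3LYP-D3(BJ)/def2-SVP in the gas phase. And where does it end? The path closes with a reaction energy of -20.9 kcal/mol in electronic energy between the minima at the two ends of the path at ωB97M-V/def2-TZVP//B3LYP-D3(BJ)/def2-SVP in the gas phase.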